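`CC/[N:6]=[N+:2](\C)[N-:7]C(C)=O.[CH:1]#[CH:5]`

An ethyl group sits on N6, a methyl group on N2 and an acetyl group on N7, and these three nitrogen atoms form an open chain in `CC/[N:6]=[N+:2](\C)[N-:7]C(C)=O`. The acetyl group is attached through its carbonyl carbon, which also bears a methyl group and a doubly bonded oxygen atom. N6 is doubly bonded to N2, and N2 is singly bonded to N7. As drawn, N2 carries a formal positive charge, N7 carries a formal negative charge, N6 carries no formal charge, and the molecule as a whole is neutral. The partner is ethyne, `[CH:1]#[CH:5]`: C1 and C5 are joined by a triple bond, and each carries one hydrogen atom and no other substituent.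

The whole change is written as `CC/[N:6]=[N+:2](\C)[N-:7]C(C)=O.[CH:1]#[CH:5]>>CC[N:6]1[N:2](C)[N:7](C(C)=O)[CH:5]=[CH:1]1`. The two ends of the nitrogen chain, N6 and N7, each become attached to one carbon of ethyne: N6-C1 forms at one end of the chain and N7-C5 forms at the other. N6-N2 drops to a single bond, and C1-C5 drops to a double bond. Two bonds form, and no bond breaks.

The product `CC[N:6]1[CH:1]=[CH:5][N:7](C(C)=O)[N:2]1C` holds a five-membered ring of three nitrogen atoms and two carbon atoms. Read around the ring, the atoms run N6, N2, N7, C5, C1 and back to N6. The ethyl group stays on N6, the methyl group stays on N2 and the acetyl group stays on N7, so each ring nitrogen carries one substituent and is drawn with three single bonds. C5 stands next to N7 and C1 next to N6; each keeps its hydrogen atom, and the two are joined by the ring's one double bond. The product is drawn with no formal charges.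

This reaction's class has a card, which rests on 36 reactions of our own computing; each is, as drawn, a 1,3-dipolar cycloaddition of an azimine to an alkyne, and has a path that joins its two ends; all of them pair an azimine with an internal alkyne or ethyne. At ωB97M-V/def2-TZVP//B3LYP-D3(BJ)/def2-SVP in the gas phase, all energies are electronic; a barrier counts from the separated molecules. The card's barriers have a median of 13.7 kcal/mol; eight of ten lie between 8.0 kcal/mol and 21.5 kcal/mol. How far such an estimate carries, the members show: left out in turn and given the median of the others, they are missed by 3.5 kcal/mol on the mean; for 53% of them the estimate lies within two kcal/mol. Left out in its turn, this reaction is given 13.5 kcal/mol. The calculation gives a barrier of 14.6 kcal/mol. Against the card's middle eight tenths this barrier lies inside the span. The estimate came out 1.1 kcal/mol too low, a miss smaller than the card's mean error of 3.5 kcal/mol. At the saddle point, N6-C1: between 2.08 Å and 2.20 Å in eight of ten of the card's reactions, 2.15 Å by the card's estimate, 2.16 Å in the calculation; N7-C5: between 2.12 Å and 2.22 Å in eight of ten of the card's reactions, 2.19 Å by the card's estimate, 2.12 Å in the calculation. Judged by how far the bond changes have come, the transition state is early.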